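Notes to self on a four-ring closure. On seeing the structures, the forecaster thought of a ring closure that joins the two middle carbons of two cumulated units. The reactant is `C=C=NC(C)=C=C`, with labels `C=[C:9]=[N:5][C:7](C)=[C:1]=C`, and the product is `C=[C:9]1[N:5]=[C:7](C)[C:1]1=C`. Reading the drawing: C9 is the middle carbon of the unit that ends at nitrogen N5, C1 is the middle carbon of the all-carbon cumulated unit, and C7, which carries the methyl group, links N5 to C1. The chain runs C9, N5, C7, C1, so a ring of four atoms closes when C9-C1 forms. In the product each of C9 and C1 keeps a methylene group outside the ring.

Now the reasoning toward the guesses. The forecaster reasoned that the middle carbons of the cumulated units already carry electron density where the new bond is needed, and, mistakenly, that the ends would not have to rotate into place, when in fact both methylene groups must twist into the plane of the ring. It reasoned that the cost of the small ring should be repaid by what the two cumulated units become in the product. The forecaster argued that the closure should have some polar character, with C9 expected to act as the electrophilic partner and C1 as the nucleophilic one. The forecaster concluded that the barrier should be moderate on these counts. The methyl group on C7 was thought to be a spectator. For the geometry, the forecaster pictured a saddle point at which the C9-C1 distance would still be long and the cumulated units would be only partly bent. The forecaster judged that bending both units would be a large reorganisation, and that the transition state should therefore count as central.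

Geometry comes next in these notes. The calculation locates a saddle point in which the reacting atoms make the ring of four, with a single imaginary frequency of 694i cm-1. At that point it gives C9-C1 measuring 2.07 Å at the transition state, to be set beside C9-C1 measuring 1.50 Å at the product end of the path. On this distance: the blind forecast of 2.15 Å for C9-C1 at the transition state was 0.08 Å too long, which counts as a hit.

Then the climb. A convention to keep in mind for the energies: what follows is electronic energy at ωB97M-V/def2-TZVP on geometries from B3LYP-D3(BJ)/def2-SVP in the gas phase wherever nothing else is named, with each barrier counted from the minimum at the reactant end of the path. The calculation gives a barrier of 29.3 kcal/mol in electronic energy above the minimum at the reactant end of the path at ωB97M-V/def2-TZVP//B3LYP-D3(BJ)/def2-SVP in the gas phase. On the height: the blind forecast of 27.0 kcal/mol for the barrier in electronic energy above the minimum at the reactant end of the path at ωB97M-V/def2-TZVP//B3LYP-D3(BJ)/def2-SVP in the gas phase was 2.3 kcal/mol too low. For the whole step the calculation gives a -17.2 kcal/mol reaction energy in electronic energy between the minima at the two ends of the path at ωB97M-V/def2-TZVP//B3LYP-D3(BJ)/def2-SVP in the gas phase.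

What remains is how far the bonding has come at the saddle point. A note on definitions: the bond orders are of Wiberg's kind, in the IAO basis and the charges are IAO charges, at B3LYP-D3(BJ)/def2-SVP. For the new bond the calculation gives a C9-C1 bond order of 0.44 at the transition state. The other three ring bonds show a C7-C1 bond order of 1.46, a C7-N5 bond order of 1.28 and an N5-C9 bond order of 1.55. As for the course of the path, along the path the bonds change in one stage. In terms of progress, C9-C1 has covered 40% of the way to its product bond order at the transition state. On the position of the saddle point along the path: the blind forecast that the transition state would be central holds: this is a central transition state.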